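Student: How much does the barrier of `COC(=O)C[N:9]=[N+:7]=[N-:6].CO[C:3](C)=[CH2:2]>>COC(=O)C[N:9]1[N:7]=[N:6][C@@:3](C)(OC)[CH2:2]1` differ from one level of theory to another?

Tutor: Begin with the bonds. Two bonds form, N9-C2 and N6-C3. N9-N7 drops to a single bond, and C2-C3 drops to a single bond too. Now look at what each atom carries: C3 holds the methyl and the methoxy group, C2 is the methylene end, and N9 holds the side chain with the ester group. The product has a ring of five atoms, running N9, N7, N6, C3, C2. As drawn, from left to right, this step is a 1,3-dipolar cycloaddition of an azide to an alkene. At the saddle point, the reacting atoms form a ring of five atoms.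

That saddle point and the minima on both sides were optimised at B3LYP-D3(BJ)/def2-SVP. Every other level here is a single point on those geometries. Two questions are open. How high is the barrier at each level, and what does the reaction energy come to? Energies are given in electronic energy at B3LYP-D3(BJ)/def2-SVP in the gas phase and a barrier is counted from the separated molecules, unless something else is named.

Start at the geometry's own level. The calculation arrives at a barrier of 17.4 kcal/mol at B3LYP-D3(BJ)/def2-SVP in the gas phase, in electronic energy, above the separated molecules. Beside that barrier stands a reaction energy of -28.3 kcal/mol at B3LYP-D3(BJ)/def2-SVP in the gas phase, in electronic energy, between the separate, relaxed molecules of the two sides.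

Now take the single points one at a time, beginning with B3LYP/6-31G(d). Here the saddle point lies at a barrier of 23.7 kcal/mol at B3LYP/6-31G(d)//B3LYP-D3(BJ)/def2-SVP in the gas phase, in electronic energy, above the separated molecules. The two sides of the step are separated by a reaction energy of -22.6 kcal/mol at B3LYP/6-31G(d)//B3LYP-D3(BJ)/def2-SVP in the gas phase, in electronic energy, between the separate, relaxed molecules of the two sides. Set against B3LYP-D3(BJ)/def2-SVP, B3LYP/6-31G(d)//B3LYP-D3(BJ)/def2-SVP raises the barrier, counted from the separated molecules, by 6.3 kcal/mol; both barriers are in electronic energy in the gas phase.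

The level with the same basis set and the added dispersion term is B3LYP-D3(BJ)/6-31G(d). What does it give? The answer is a barrier of 16.1 kcal/mol at B3LYP-D3(BJ)/6-31G(d)//B3LYP-D3(BJ)/def2-SVP in the gas phase, in electronic energy, above the separated molecules. The step itself comes out with a reaction energy of -29.9 kcal/mol at B3LYP-D3(BJ)/6-31G(d)//B3LYP-D3(BJ)/def2-SVP in the gas phase, in electronic energy, between the separate, relaxed molecules of the two sides. Set against B3LYP-D3(BJ)/def2-SVP, B3LYP-D3(BJ)/6-31G(d)//B3LYP-D3(BJ)/def2-SVP lowers the barrier, counted from the separated molecules, by 1.3 kcal/mol; both barriers are in electronic energy in the gas phase.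

Next, a third basis set enters with B3LYP-D3(BJ)/def2-TZVP. On the same structures, the calculation yields a barrier of 22.3 kcal/mol at B3LYP-D3(BJ)/def2-TZVP//B3LYP-D3(BJ)/def2-SVP in the gas phase, in electronic energy, above the separated molecules. For the two sides, we have a reaction energy of -20.8 kcal/mol at B3LYP-D3(BJ)/def2-TZVP//B3LYP-D3(BJ)/def2-SVP in the gas phase, in electronic energy, between the separate, relaxed molecules of the two sides. Set against B3LYP-D3(BJ)/def2-SVP, B3LYP-D3(BJ)/def2-TZVP//B3LYP-D3(BJ)/def2-SVP raises the barrier, counted from the separated molecules, by 4.9 kcal/mol; both barriers are in electronic energy in the gas phase.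

One level remains, and it brings another functional: ωB97X-D/def2-TZVP. Its single point on the saddle point yields a barrier of 27.2 kcal/mol at ωB97X-D/def2-TZVP//B3LYP-D3(BJ)/def2-SVP in the gas phase, in electronic energy, above the separated molecules. The step as a whole stands at a reaction energy of -27.4 kcal/mol at ωB97X-D/def2-TZVP//B3LYP-D3(BJ)/def2-SVP in the gas phase, in electronic energy, between the separate, relaxed molecules of the two sides. Set against B3LYP-D3(BJ)/def2-SVP, ωB97X-D/def2-TZVP//B3LYP-D3(BJ)/def2-SVP raises the barrier, counted from the separated molecules, by 9.8 kcal/mol; both barriers are in electronic energy in the gas phase.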